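The question: how high is the barrier of the step `CC(=O)N1[CH2:4][CH:1]=[C:5](c2cccc(Cl)c2)[CH2:6]1>>CC(=O)n1[cH:4][cH:1][c:5](-c2cccc(Cl)c2)[cH:6]1.[H][H]`, and how far does that number differ from one level of theory to the next?

The acetyl group sits on the ring nitrogen, and that nitrogen is bonded to both C4 and C6, so each carbon that loses a hydrogen stands next to it. Both are methylene carbons of a five-membered ring. C4 is joined to C1, C1 is double-bonded to C5, and C5 carries the chlorophenyl group and is joined to C6. H4 sits on C4, and H6 sits on C6.

As drawn, from left to right, this step is a loss of dihydrogen from a five-membered ring (a 1,4-elimination across the ring).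

Two bonds break, H4-C4 and C6-H6, and one forms, H4-H6. Inside the ring, the drawn product has C4-C1 and C5-C6 as double bonds and C1-C5 as a single bond. So C4-C1 and C5-C6 each rise to a double bond, and C1-C5 drops to a single bond.

The saddle point and the minima on both sides were optimised at B3LYP-D3(BJ)/def2-SVP, and every other level here is a single point on those geometries. How high does the saddle point lie above the reactant, and what separates the two sides of the reaction?

Unless something else is named, an energy here is an electronic energy at B3LYP-D3(BJ)/def2-SVP in the gas phase and a barrier is counted from the reactant at its lowest located minimum. For this step the calculation finds a barrier of 58.0 kcal/mol at B3LYP-D3(BJ)/def2-SVP in the gas phase, in electronic energy, above the reactant at its lowest located minimum. The two sides of the step are separated by a reaction energy of 16.2 kcal/mol at B3LYP-D3(BJ)/def2-SVP in the gas phase, in electronic energy, between the separate, relaxed molecules of the two sides.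

Now keep the functional and change the basis set: what does B3LYP-D3(BJ)/def2-TZVP give? On the same geometries the step has a barrier of 58.8 kcal/mol at B3LYP-D3(BJ)/def2-TZVP//B3LYP-D3(BJ)/def2-SVP in the gas phase, in electronic energy, above the reactant at its lowest located minimum. Set against B3LYP-D3(BJ)/def2-SVP, B3LYP-D3(BJ)/def2-TZVP//B3LYP-D3(BJ)/def2-SVP moves the barrier, counted from the reactant at its lowest located minimum, by 0.8 kcal/mol: the two values count as about the same; both barriers are in electronic energy in the gas phase. For the two sides of the step, the corresponding figure is a reaction energy of 14.8 kcal/mol at B3LYP-D3(BJ)/def2-TZVP//B3LYP-D3(BJ)/def2-SVP in the gas phase, in electronic energy, between the separate, relaxed molecules of the two sides.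

The remaining level is B3LYP/6-31G(d), and the same two questions apply to it. The saddle point now stands at a barrier of 62.4 kcal/mol at B3LYP/6-31G(d)//B3LYP-D3(BJ)/def2-SVP in the gas phase, in electronic energy, above the reactant at its lowest located minimum. Set against B3LYP-D3(BJ)/def2-SVP, B3LYP/6-31G(d)//B3LYP-D3(BJ)/def2-SVP raises the barrier, counted from the reactant at its lowest located minimum, by 4.4 kcal/mol; both barriers are in electronic energy in the gas phase. The two sides of the step are separated here by a reaction energy of 15.5 kcal/mol at B3LYP/6-31G(d)//B3LYP-D3(BJ)/def2-SVP in the gas phase, in electronic energy, between the separate, relaxed molecules of the two sides.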